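Question: what changes between the named atoms in the step `C[Si](C)(C)OC/[CH:2]=[O+:4]/[BH3-:3]>>C[Si](C)(C)OC[CH2:2][O:4][BH2:3]`, and what barrier does the step carry?

C2 is the carbonyl carbon of an aldehyde: it bears one hydrogen and a methylene group, and that methylene group carries an oxygen capped by a trimethylsilyl group, with three methyl groups on silicon. Beside C2 stands O4, joined to C2 by a double bond and to B3 by a single bond, and O4 carries the formal positive charge. B3 carries the formal negative charge and three hydrogens, one of them H3, the hydrogen that moves in this step.

The step drawn here, read from left to right, is a hydride shift from boron to carbon in the Lewis adduct of a borane and a carbonyl compound.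

The reactant is a single molecule, the aldehyde with borane bound at its oxygen, and the two formal charges stand on the neighbouring atoms O4 and B3. Neither side of the reaction holds a ring, and each side is one molecule. At H3, two bonds are at stake: B3-H3 breaks and H3-C2 forms, so this hydrogen ends on carbon. C2-O4 drops to a single bond. B3-O4 is drawn as a single bond on both sides. No bond of the methylene group or of the trimethylsilyl ether stands among the bonds that change.

The product carries no formal charges: C2 has become a methylene carbon bearing the former H3 beside its own hydrogen, and O4 links C2 to B3, which keeps two hydrogens.

Electronic energies in the gas phase, barriers from the reactant at its lowest located minimum; both levels on geometries from B3LYP-D3(BJ)/def2-SVP. This step's barrier is 13.9 kcal/mol at M06-2X/def2-TZVP and 13.7 kcal/mol at ωB97M-V/def2-TZVP: it moves by -0.2 kcal/mol. In its class, 120 steps computed alike, the same change comes to 0.0 kcal/mol in the median and to between -0.3 kcal/mol and +0.4 kcal/mol in eight of ten: this step lies inside that span. Between M06-2X/def2-TZVP and ωB97M-V/def2-TZVP the class's median move is small, 0.0 kcal/mol: on a next step of this class computed alike it is the allowance that counts: 0.4 kcal/mol around the barrier at M06-2X/def2-TZVP with the median added, as in eight of ten or more of these steps. This step's own sum, 13.9 kcal/mol, misses its barrier at ωB97M-V/def2-TZVP by 0.2 kcal/mol: within the allowance; taken as it is, the barrier at M06-2X/def2-TZVP misses that at ωB97M-V/def2-TZVP by 0.2 kcal/mol; this step is itself among the 120 steps counted.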